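`O=[C:5]([N:4]=[N+:6]=[N-:7])[CH2:1]CC(F)(F)F`

Let us start with what stands on the board. The carbonyl carbon C5 carries its oxygen, the azide chain through N4, and the methylene carbon C1. C1 is bonded to a second methylene group, and that group carries the trifluoromethyl group. The reaction as drawn is `O=[C:5]([N:4]=[N+:6]=[N-:7])[CH2:1]CC(F)(F)F>>[N:7]#[N:6].O=[C:5]=[N:4][CH2:1]CC(F)(F)F`. The step drawn here, read from left to right, is a Curtius rearrangement.

Now we read the labels across the arrow. C1-N4 forms, while C1-C5 and N4-N6 break. C5-N4 rises to a double bond, and N6-N7 becomes a triple bond. So the methylene carbon C1 trades C5 as its neighbour for N4, and N6 and N7 leave as a molecule of their own.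

That gives us three things to ask. How high is the saddle point between these two ends? From which starting point do we count that height? And how far does the number move when we exchange only the level of theory on the same structures?

To talk about heights, we first fix our terms: unless something else is named, an energy here is an electronic energy at ωB97M-V/def2-TZVP on geometries from B3LYP-D3(BJ)/def2-SVP in the gas phase, and a barrier is counted from the reactant at its lowest located minimum. In the calculation, the climb out of `[N-]=[N+]=NC(=O)CCC(F)(F)F` is a barrier in electronic energy above the reactant at its lowest located minimum at ωB97M-V/def2-TZVP//B3LYP-D3(BJ)/def2-SVP in the gas phase that comes to 28.2 kcal/mol.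

Let us take the starting point next. The left side of the arrow holds one molecule, so there are no two partners to bring together. The path does have a minimum at its reactant end, and that is a starting point of its own. Computed from that minimum, the step has a barrier in electronic energy above the minimum at the reactant end of the path at ωB97M-V/def2-TZVP//B3LYP-D3(BJ)/def2-SVP in the gas phase that comes to 28.2 kcal/mol.

Now we turn to the level of theory, with the structures held as they are. Keeping the structures of the saddle point and of the minima on both sides as B3LYP-D3(BJ)/def2-SVP gave them, the barrier in electronic energy above the reactant at its lowest located minimum in the gas phase is 37.0 kcal/mol at B3LYP-D3(BJ)/def2-SVP, 32.1 kcal/mol at B3LYP-D3(BJ)/6-31G(d), 36.4 kcal/mol at PBE0-D3(BJ)/def2-TZVP, 39.6 kcal/mol at ωB97X-D/def2-SVP and 28.2 kcal/mol at ωB97M-V/def2-TZVP.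

We can take each of these in turn beside the level that produced the geometries. Set against B3LYP-D3(BJ)/def2-SVP, B3LYP-D3(BJ)/6-31G(d)//B3LYP-D3(BJ)/def2-SVP lowers the barrier, counted from the reactant at its lowest located minimum, by 4.9 kcal/mol, both in electronic energy in the gas phase. Next, set against B3LYP-D3(BJ)/def2-SVP, PBE0-D3(BJ)/def2-TZVP//B3LYP-D3(BJ)/def2-SVP moves the barrier, counted from the reactant at its lowest located minimum, by 0.5 kcal/mol, which counts as about the same, both in electronic energy in the gas phase. And then, set against B3LYP-D3(BJ)/def2-SVP, ωB97X-D/def2-SVP//B3LYP-D3(BJ)/def2-SVP raises the barrier, counted from the reactant at its lowest located minimum, by 2.6 kcal/mol, both in electronic energy in the gas phase.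

Where does the step lead? The path ends at `N#N` and `O=C=NCCC(F)(F)F`, with a reaction energy of -52.2 kcal/mol in electronic energy between the minima at the two ends of the path at ωB97M-V/def2-TZVP//B3LYP-D3(BJ)/def2-SVP in the gas phase. Beside it on the board stands a reaction energy of -44.5 kcal/mol in electronic energy between the minima at the two ends of the path at B3LYP-D3(BJ)/def2-SVP in the gas phase.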